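Student: What exactly changes between the two sides of this step, atom by atom?

Tutor: Begin with the groups at the reacting atoms in this reaction: `C[Si](C)(C)Oc1cccc[c:7]1[N+:4]#[C-:1]>>C[Si](C)(C)Oc1cccc[c:7]1[C:1]#[N:4]`. C7 is a carbon of a benzene ring and bears no hydrogen, and the ring carbon next to it carries an oxygen that links on to a silicon with three methyl groups.

As drawn, from left to right, this step is a rearrangement of an isocyanide to a nitrile.

The molecule on the left is an aryl isocyanide. Its isocyano group is attached to C7 through N4, and a triple bond joins N4 to C1, the end atom of that group. As drawn, N4 bears a formal plus charge and C1 a formal minus charge, and C1 has no other substituent.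

The molecule on the right is an aryl nitrile. Its cyano group is attached to C7 through C1, a triple bond joins C1 to N4, and N4 is now the end atom. Neither of these two atoms bears a formal charge on this side.

C7-C1 is the new bond on the product side. C7-N4 breaks, and C7 passes from N4 to C1.

Reaction energies are differences between the reactant and the product, each at its lowest located minimum; one set of geometries, optimised at B3LYP-D3(BJ)/def2-SVP, serves both levels; the energies are electronic, in the gas phase.

From B3LYP-D3(BJ)/def2-SVP to ωB97M-V/def2-TZVP this step's reaction energy goes from -20.4 kcal/mol to -20.7 kcal/mol; the shift is -0.3 kcal/mol.

For this class (192 counted steps), the shift has its median at -0.5 kcal/mol; -0.6 kcal/mol to -0.3 kcal/mol holds eight of ten; this step, one of those counted, lies at the upper end of that span.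

With a further step of this class in hand, the reaction energy at ωB97M-V/def2-TZVP is estimated as the one at B3LYP-D3(BJ)/def2-SVP less 0.5 kcal/mol, usually to within 0.2 kcal/mol, that span's farthest reach from its median; such a margin covers the move from one level to the other and says nothing of the error left at the second.

This step by the rule: -20.4 kcal/mol less 0.5 kcal/mol comes to -20.9 kcal/mol, where ωB97M-V/def2-TZVP gives -20.7 kcal/mol; 0.2 kcal/mol apart, inside the margin.

How often such an estimate holds was counted on some computed cases of the class; for further cases it may hold less often.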